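Which groups sit on the reacting atoms? In `c1ccc(C[NH2+:3][BH3-:7])cc1.C[CH:8]=[O:4]>>c1ccc(C[NH:3][BH2:7])cc1.C[CH2:8][OH:4]`, N3 bears a benzyl group, two hydrogens, H3 among them, and B7. B7 bears three hydrogens, H7 among them. C8 bears a methyl group and one hydrogen, and it is doubly bonded to O4. As drawn, from left to right, this step is a transfer of two hydrogens from an amine borane to a carbonyl group.

Which molecules stand on each side? On the left stand `[BH3-:7][NH2+:3]Cc1ccccc1`, the amine borane, with a formal plus charge on N3 and a formal minus charge on B7, and `CC=O`, acetaldehyde. On the right stand `[BH2:7][NH:3]Cc1ccccc1`, with N3 and B7 uncharged, and `CCO`, ethanol.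

Which bonds are gone and which are new? H3 passes from N3 to O4: H3-N3 breaks and H3-O4 forms. H7 passes from B7 to C8: B7-H7 breaks and H7-C8 forms. C8-O4 drops to a single bond.

What sits at the reacting atoms on the product side? N3 is left with one hydrogen and B7 with two. C8 is now a methylene carbon between the methyl group and O4, and O4 is a hydroxyl oxygen carrying the former H3.

The geometries come from B3LYP-D3(BJ)/def2-SVP and stay the same at both levels; electronic energies in the gas phase are used throughout; a reaction energy is the difference between the separate, relaxed molecules of the two sides. The reaction energy of this step is -22.7 kcal/mol at M06-2X/def2-TZVP, -20.3 kcal/mol at ωB97M-V/def2-TZVP; the shift is +2.4 kcal/mol. In this class, with 296 steps counted, the same change of level shifts the reaction energy by +2.3 kcal/mol in the median, by +2.0 kcal/mol to +2.7 kcal/mol in eight of ten; this step, one of those counted, lies inside that span. For a further step of this class, the estimate of the reaction energy at ωB97M-V/def2-TZVP is the value at M06-2X/def2-TZVP plus 2.3 kcal/mol, give or take 0.4 kcal/mol, as far as that span reaches from the median; what the margin covers is the shift's spread among the counted steps, not the error of either level. Applied to this step, the rule turns -22.7 kcal/mol into -20.4 kcal/mol (plus 2.3 kcal/mol); at ωB97M-V/def2-TZVP the calculation gives -20.3 kcal/mol; the difference, 0.1 kcal/mol, is inside the margin.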